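In the step `CC[N+:1](=[CH2:7])[O-:8].CO/[CH:5]=[CH:6]/C>>CC[N:1]1[CH2:7][C@@H:6](C)[C@H:5](OC)[O:8]1`, which bonds are new on the product side, which are gone, and what does each reacting atom carry? In `[CH2:7]=[N+:1]([O-:8])CC`, N1 bears an ethyl group and a formal positive charge, its neighbour O8 bears a formal negative charge, and its other neighbour C7 is a methylene end joined to N1 by a double bond. In `C/[CH:6]=[CH:5]/OC`, C5 bears a methoxy group and one hydrogen, C6 bears a methyl group and one hydrogen, and these two groups stand trans across the C6-C5 double bond. As drawn, from left to right, this step is a 1,3-dipolar cycloaddition of a nitrone to an alkene. The nitrone supplies the three-atom unit C7, N1, O8, and the alkene supplies the two-atom unit C5, C6. Two bonds form: C7-C6 forms between the methylene end and the methyl-bearing carbon, and O8-C5 forms between the oxygen and the methoxy-bearing carbon. C7-N1 drops to a single bond, and C6-C5 drops to a single bond. The product `CC[N:1]1[CH2:7][C@@H:6](C)[C@H:5](OC)[O:8]1` is one neutral molecule, with formal charges on neither N1 nor O8. Its ring has five atoms: N1, C7, C6, C5 and O8, in that order, with O8 bonded back to N1. C5 carries two oxygens, O8 and the methoxy oxygen. The drawing fixes the configuration at both C5 and C6. Reaction energies are differences between the separate, relaxed molecules of the two sides; all energies are electronic energies in the gas phase; the geometries come from B3LYP-D3(BJ)/def2-SVP and stay the same at both levels. The reaction energy of this step is -28.3 kcal/mol at B3LYP/def2-SVP, -34.7 kcal/mol at B3LYP-D3(BJ)/def2-SVP, a shift of -6.4 kcal/mol. Among the 482 steps counted for this class, the same change of level shifts the reaction energy by -7.4 kcal/mol in the median, by -9.0 kcal/mol to -6.1 kcal/mol in eight of ten; among those counted, this step lies inside that span. With a further step of this class in hand, the class's rule gives that step's reaction energy at B3LYP-D3(BJ)/def2-SVP as the one at B3LYP/def2-SVP less 7.4 kcal/mol; 1.6 kcal/mol is the margin, that span's farthest reach from its median; the margin is on the shift between the two levels alone, not on how accurate either level is. Worked on this step, -28.3 kcal/mol less 7.4 kcal/mol makes -35.7 kcal/mol, where B3LYP-D3(BJ)/def2-SVP gives -34.7 kcal/mol, a gap of 1.0 kcal/mol, inside the margin.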